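Let us start with what sits on the reacting atoms in `CO/[CH:9]=[CH:4]/[CH:7]=[O:2]`: C9 carries the methoxy group, C4 is its neighbour, C7 is the aldehyde carbon and O2 is the oxygen on C7. In `Clc1ccc([CH:6]=[CH2:1])cc1` we see that C6 carries the para-chlorophenyl ring and C1 is the methylene end. We write the whole step on the board as `CO/[CH:9]=[CH:4]/[CH:7]=[O:2].Clc1ccc([CH:6]=[CH2:1])cc1>>CO[C@@H:9]1[CH:4]=[CH:7][O:2][C@@H:6](c2ccc(Cl)cc2)[CH2:1]1`. The product is drawn with a ring of six atoms. Two bonds form, C9-C1 and O2-C6. In the drawing, C4-C7 rises to a double bond, while C9-C4, C7-O2 and C1-C6 each drop to a single bond.

As drawn, from left to right, this step is a hetero-Diels-Alder reaction of a heterodiene with an alkene.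

Before any numbers, we set down what the forecaster reasoned from these structures. One would expect the methoxy group to push electron density into C9. The forecaster reasoned that C6 would bear partial positive charge, stabilised by the aryl ring. C9-C1 should therefore form first, and O2-C6 should lag behind it. The forecaster pictured one transition state and a continuous descent from it, so the path should run in one stage. The forecaster judged that this transition state would be central. For the barrier, the forecaster reasoned that the methoxy group would somewhat mismatch the polarity of the pair, and that the chloro substituent should slightly deactivate the alkene.

Now we turn to the calculation. The level is B3LYP-D3(BJ)/def2-SVP in the gas phase, the energies are given in electronic energy and a barrier is counted from the complex of the two partners, unless something else is named. This step's numbers are for its exo transition state, which lies above the endo one. Bond orders are Wiberg bond orders in the IAO basis and charges are IAO charges.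

The bonds we keep our eyes on are C9-C1 and O2-C6. 26% of the way along the stretch of the path in which the bonds change, the electronic energy at B3LYP-D3(BJ)/def2-SVP in the gas phase lies 19.6 kcal/mol above the complex of the two partners; C9-C1 measures 2.21 Å (bond order 0.21), O2-C6 measures 2.33 Å (0.10).

How high does the path go? The calculation gives a barrier of 30.0 kcal/mol at ωB97M-V/def2-TZVP//B3LYP-D3(BJ)/def2-SVP in the gas phase, in electronic energy, above the complex of the two partners. The path itself has a barrier of 26.1 kcal/mol at B3LYP-D3(BJ)/def2-SVP in the gas phase, in electronic energy, above the complex of the two partners. The blind forecast of 20.0 kcal/mol for the barrier in electronic energy above the complex of the two partners at B3LYP-D3(BJ)/def2-SVP in the gas phase lies 6.1 kcal/mol under the calculated value.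

Where on the path does the transition state lie? The transition state lies at 47% of the stretch of the path in which the bonds change. On the progress of the bonds there, the blind forecast that the transition state would be central holds: judged by how far the bond changes have come at the transition state, 42% on average (under 40% early, over 60% late), the transition state is central; the per cent of the stretch says where it lies on the way, which is another measure.

Do the two new bonds change together or one after the other? The blind forecast that C9-C1 would change before O2-C6 along the path holds: along the path C9-C1 changes before O2-C6. C9-C1 reaches half of its change at 43% of the stretch of the path in which the bonds change, and O2-C6 reaches half of its change at 64% of that stretch.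

Next we return to C9-C1 and O2-C6. 74% of the way along the stretch of the path in which the bonds change, the electronic energy at B3LYP-D3(BJ)/def2-SVP in the gas phase lies 16.9 kcal/mol above the complex of the two partners; C9-C1 measures 1.61 Å (bond order 0.89), O2-C6 measures 1.90 Å (0.60). The path goes on beyond the point at 74% of that stretch: the energy there is still 29.1 kcal/mol above the minimum at the product end of the path. The calculation closes with a reaction energy of -12.2 kcal/mol at B3LYP-D3(BJ)/def2-SVP in the gas phase, in electronic energy, between the minima at the two ends of the path.

How many stages does this path have? The blind forecast that the path would run in one stage holds: the path has a single stage.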